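Begin with the frontier orbitals, and keep the reaction in front of you: `CC[N+:4](=[CH2:8])[O-:1].C[C:5](C)=[S:3]>>CC[N:4]1[CH2:8][S:3][C:5](C)(C)[O:1]1`. Partner A is `[CH2:8]=[N+:4]([O-:1])CC`, which bears O1, N4 and C8, and partner B is `C[C:5](C)=[S:3]`, which bears S3 and C5. What does each molecule bring to the encounter? Partner A brings the HOMO of partner A at -6.0 eV at B3LYP-D3(BJ)/def2-SVP and the LUMO of partner A at -0.6 eV at B3LYP-D3(BJ)/def2-SVP. Partner B brings the HOMO of partner B at -5.8 eV at B3LYP-D3(BJ)/def2-SVP and the LUMO of partner B at -1.9 eV at B3LYP-D3(BJ)/def2-SVP. Which pairing of a filled orbital with an empty one is the closer? Here is your answer: the gap from the HOMO of partner B to the LUMO of partner A at B3LYP-D3(BJ)/def2-SVP, 5.2 eV, is larger than the gap from the HOMO of partner A to the LUMO of partner B at B3LYP-D3(BJ)/def2-SVP, 4.2 eV.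

As drawn, from left to right, this step is a 1,3-dipolar cycloaddition of a nitrone to a thiocarbonyl group.

Now read the drawing with me. What has to happen? Two bonds form: C8-S3 and O1-C5. C8-N4 drops to a single bond, and S3-C5 drops to a single bond. The formal charges on N4 and O1 are gone in the product. Which groups sit next to the reacting atoms? N4 carries an ethyl group, C5 carries two methyl groups, and C8 is a methylene end. The drawn product has a ring of five members: N4, C8, S3, C5 and O1.

What does the transition state look like? The optimised saddle point, with a single imaginary frequency of 223i cm-1, has 2.57 Å for C8-S3 and 2.06 Å for O1-C5 at the transition state. The reacting atoms form a ring of five atoms there. At the other end of the path you find C8-S3 measuring 1.86 Å at the product end of the path and O1-C5 measuring 1.46 Å.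

How far has each bond come? Remember that the bond orders are of Wiberg's kind, in the IAO basis, at B3LYP-D3(BJ)/def2-SVP. The two new bonds stand at a bond order of 0.29 for C8-S3 at the transition state and a bond order of 0.34 for O1-C5. The bonds already present in the partners show a bond order of 1.48 for C8-N4, a bond order of 1.47 for S3-C5 and a bond order of 1.20 for N4-O1. Where on the path does this point lie? The two forming bonds have made 34% of their change in bond order on average, and the transition state is early.

Now for the energies. Barriers are counted from the separated molecules; unless something else is named they are given in electronic energy, in the gas phase, at ωB97X-D/def2-TZVP//B3LYP-D3(BJ)/def2-SVP. What does it cost to bend each partner into shape? The electronic distortion energy of partner A at B3LYP-D3(BJ)/def2-SVP in the gas phase, 8.9 kcal/mol, is larger than that of partner B, 6.8 kcal/mol. And how strongly do the two bent partners interact? The calculation gives an electronic interaction energy of -21.9 kcal/mol between the two distorted partners at the transition state at B3LYP-D3(BJ)/def2-SVP in the gas phase.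

How high is the barrier, then? You are looking at a barrier of 0.8 kcal/mol in electronic energy above the separated molecules at ωB97X-D/def2-TZVP//B3LYP-D3(BJ)/def2-SVP in the gas phase. Partners that have already settled into a complex face a barrier of 7.5 kcal/mol in electronic energy above the complex of the two partners at ωB97X-D/def2-TZVP//B3LYP-D3(BJ)/def2-SVP in the gas phase. And where does the step end? It closes with a reaction energy in electronic energy between the separate, relaxed molecules of the two sides at ωB97X-D/def2-TZVP//B3LYP-D3(BJ)/def2-SVP in the gas phase that comes to -27.3 kcal/mol.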